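Read the drawing `[CH:7]#[N+:2][CH2-:8].CC[N:5]=[C:3](C)C>>CC[N:5]1[CH2:8][N:2]=[CH:7][C:3]1(C)C` at its reacting atoms: an ethyl group sits on N5, two methyl groups sit on C3, C7 carries one hydrogen and C8 carries two. N2 stands between C7 and C8, and N5 is doubly bonded to C3. As drawn, from left to right, this step is a 1,3-dipolar cycloaddition of a nitrile ylide to an imine. Partner A is `[CH:7]#[N+:2][CH2-:8]`, which bears N2, C7 and C8, and partner B is `CC[N:5]=[C:3](C)C`, which bears C3 and N5.

Two bonds have to form, C7-C3 and C8-N5. In the same step C3-N5 drops to a single bond, and N2-C7 drops from a triple to a double bond. The product holds a five-membered ring. Do the two new bonds grow at one pace, and which partner gives electrons to the other?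

How long are the new bonds at the transition state? The optimised structure has 2.32 Å for C7-C3 and 2.27 Å for C8-N5 at the transition state. The ring has C7-C3 measuring 1.52 Å at the product end of the path and C8-N5 measuring 1.46 Å.

By bond order is meant the Wiberg bond order in the IAO basis, by charge the IAO charge, at B3LYP-D3(BJ)/def2-SVP. How far has each bond come in these terms? The transition state has C7-C3 with a bond order of 0.27 at the transition state and C8-N5 with a bond order of 0.27. Beside them stand C3-N5 with a bond order of 1.60 and N2-C8 with a bond order of 1.49. On average the two forming bonds stand at 27% of their change in bond order, and at the transition state, C7-C3 and C8-N5 are about equally far along.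

Where does this put the saddle point on the path? The saddle point is early. And how many stages does the path have? Along the path the bonds change in one stage.

What motion carries the structure across the saddle point? The saddle point has a single imaginary frequency of 419i cm-1. In that motion C7-C3 makes up 55% of the stretching of the two forming bonds in the imaginary mode, and C8-N5 makes up 45% of the stretching of the two forming bonds in the imaginary mode.

Now the question of electrons: which way does charge pass between the partners? Partner A has given up 0.08 e of charge at the transition state, and partner B has taken up 0.08 e of charge at the transition state.

How high is the barrier? Unless something else is named, an energy here is an electronic energy at ωB97M-V/def2-TZVP on geometries from B3LYP-D3(BJ)/def2-SVP in the gas phase, and a barrier is counted from the separated molecules. The calculation gives a barrier in electronic energy above the separated molecules at ωB97M-V/def2-TZVP//B3LYP-D3(BJ)/def2-SVP in the gas phase that comes to 9.3 kcal/mol.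

What does it cost to bend each partner into its transition-state shape, and what do the partners get back from each other? The electronic distortion energy of partner B at B3LYP-D3(BJ)/def2-SVP in the gas phase, 6.3 kcal/mol, is smaller than that of partner A, 14.9 kcal/mol. The 14.9 kcal/mol of electronic energy to distort partner A, the 6.3 kcal/mol of electronic energy to distort partner B and the electronic interaction energy of -14.5 kcal/mol between them add up to the barrier of 6.7 kcal/mol in electronic energy above the separated molecules at B3LYP-D3(BJ)/def2-SVP in the gas phase.

Where does the step end? It ends with a -64.3 kcal/mol reaction energy in electronic energy between the separate, relaxed molecules of the two sides at ωB97M-V/def2-TZVP//B3LYP-D3(BJ)/def2-SVP in the gas phase.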